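What could the forecaster see, and what was hidden? It saw two drawn molecules, the list of bonds that change, and the method to be used. It saw no energy, no length and no charge. The structures are these: partner A is `[H][H]`, which bears Ha and Hb, and partner B is `[H]/N=[CH:4]/[O:6]C`, which bears C4 and O6. Written out with its labels, the step is `[H]/N=[CH:4]/[O:6]C.[H][H]>>C[OH:6].N=[CH2:4]`. Two bonds form, C4-Ha and O6-Hb. Two bonds break, Hb-Ha and O6-C4. The reacting atoms make a ring of four atoms at the saddle point. The products are `CO` and `C=N`.

From this alone the forecaster reasoned toward a barrier. It reasoned that an exchange among four atoms in a tight square would suffer from poor orbital overlap. It thought that the dihydrogen molecule would offer no easily reached empty orbital. The forecaster judged that the imine nitrogen next to C4 and the departing methoxy oxygen would help only somewhat. The barrier was therefore expected to be very costly for an uncatalysed step.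

On the look of the transition state, the forecaster argued that the bonds made and the bonds lost should roughly balance in energy. A saddle point neither near the start nor near the end was what it expected from that balance.

On geometry, the forecaster pictured Ha going to carbon as a hydride and Hb going to oxygen as a proton. It expected Hb-Ha to be clearly stretched at the saddle point. It expected C4-Ha to be still long there, since it thought hydride delivery to carbon would trail the proton transfer to oxygen.

What has to be known to begin with? Whether the saddle point really joins the two sides, and in how many stages. On that, the path has a single stage, and the saddle point carries a single imaginary frequency of 1695i cm-1.

How long is the bond from carbon to the incoming hydrogen? The optimised structure has C4-Ha at 1.56 Å at the transition state, against C4-Ha at 1.10 Å at the product end of the path. Checked against that length, the blind forecast of 1.48 Å for C4-Ha at the transition state is 0.08 Å shorter than the calculated value and counts as a hit.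

What of the dihydrogen bond itself? It starts with Hb-Ha at 0.76 Å at the reactant end of the path and reaches Hb-Ha at 1.14 Å at the transition state. The forecast of 1.05 Å for Hb-Ha is 0.09 Å shorter than the calculated value and counts as a hit.

Lengths alone do not say how much of each bond is left. A measure is needed: by bond order is meant the Wiberg bond order in the IAO basis, by charge the IAO charge, at B3LYP-D3(BJ)/def2-SVP. By that measure Hb-Ha has made 71% of its change in bond order at the transition state, while O6-Hb has made 54% of its change in bond order. For the two bonds at carbon, C4-Ha has made 42% of its change in bond order and O6-C4 has made 41% of its change in bond order. Over the whole ring, the four forming and breaking bonds have made 52% of their change in bond order on average. As to where the saddle point lies along the path, the blind forecast that the transition state would be central holds: this is a central transition state.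

What does the climb cost? A convention has to be fixed before any energy is named: the level is ωB97M-V/def2-TZVP//B3LYP-D3(BJ)/def2-SVP in the gas phase and the energies are given in electronic energy, unless something else is named; a barrier is counted from the separated molecules. How much does the answer depend on the method chosen? The geometry method itself yields a barrier in electronic energy above the separated molecules at B3LYP-D3(BJ)/def2-SVP in the gas phase that comes to 74.3 kcal/mol. A second functional on the same structures yields a barrier in electronic energy above the separated molecules at M06-2X/def2-TZVP//B3LYP-D3(BJ)/def2-SVP in the gas phase that comes to 80.2 kcal/mol. The reference calculation arrives at a barrier in electronic energy above the separated molecules at ωB97M-V/def2-TZVP//B3LYP-D3(BJ)/def2-SVP in the gas phase that comes to 78.2 kcal/mol. Set beside this value, the blind forecast of 75.0 kcal/mol for the barrier in electronic energy above the separated molecules at ωB97M-V/def2-TZVP//B3LYP-D3(BJ)/def2-SVP in the gas phase lies 3.2 kcal/mol under the calculated value.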